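The question: for the step `CC[C:7]1=[CH:1][CH:5]=[CH:9]C1.N#C[C:8]#[CH:4]>>CC[C@:7]12C[C@H:9]([CH:5]=[CH:1]1)[CH:4]=[C:8]2C#N`, which bonds change between the labelled atoms, and what barrier does the calculation give for it? One reactant, `CC[C:7]1=[CH:1][CH:5]=[CH:9]C1`, is a cyclopentadiene with an ethyl group on C7, one end of its diene. C7 carries no hydrogen, and the ring methylene carbon stands between C7 and C9, the other end of the diene, which carries one hydrogen. The inner diene atoms C1 and C5 carry one hydrogen each. The other reactant, `[CH:4]#[C:8]C#N`, is an alkyne with a cyano group on C8 and a hydrogen on C4. As drawn, from left to right, this step is a Diels-Alder reaction with an alkyne as the dienophile.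

The ends of the diene meet the two alkyne carbons: C7 pairs with C8, the carbon with the cyano group, and C9 pairs with C4, the carbon with the hydrogen. Two bonds form, C7-C8 and C9-C4. In the diene, C7-C1 drops to a single bond, C5-C9 drops to a single bond, and C1-C5 rises to a double bond. In the alkyne, C8-C4 drops from a triple to a double bond. At the saddle point the reacting atoms C7, C1, C5, C9, C4 and C8 form a ring of six atoms.

The product has a new ring closed by the two new bonds, with the old methylene carbon as a one-atom bridge between C7 and C9. C7 now bears the ethyl group and no hydrogen, C9 keeps its hydrogen, and both are drawn as stereocentres. The cyano group on C8 and the hydrogen on C4 stand on the new double bond of that ring.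

Counted from the separated molecules: electronic energies, gas phase, geometries from B3LYP-D3(BJ)/def2-SVP throughout. 7.4 kcal/mol at B3LYP-D3(BJ)/def2-SVP, 16.0 kcal/mol at ωB97M-V/def2-TZVP: this step's barrier moves by +8.6 kcal/mol between the two. The class's own record, 78 steps computed alike: a median move of +5.5 kcal/mol, eight of ten from +3.9 kcal/mol to +7.8 kcal/mol: this step lies over the upper end of that span. For a next step of this class computed alike: add the class's median to the barrier at B3LYP-D3(BJ)/def2-SVP and allow for 2.3 kcal/mol: so near the sum came to the barrier at ωB97M-V/def2-TZVP in eight of ten or more of these steps. On this step itself 7.4 kcal/mol with the median added gives 12.9 kcal/mol, 3.1 kcal/mol from the 16.0 kcal/mol at ωB97M-V/def2-TZVP: outside that allowance.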